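Question: how high is the barrier of the step `[H]/N=[C:9](/N)[N:1](C)/[C:2](N)=[N:4]/[H]>>[H]/N=[C:9](/N)[NH:4]/[C:2](N)=[N:1]/C`, and where does that step stand among its like?

Answer: N4-C9 has to be made and C9-N1 has to be broken. In this step, as in every member of its class, a carbon-nitrogen bond forms, a carbon-nitrogen bond breaks, a carbon-nitrogen single bond becomes a double bond and a carbon-nitrogen double bond becomes a single bond; the members are steps that start from one molecule, all from two public data sets and recomputed here. Membership goes by the changing bonds and by which of them share an atom, not by what else the molecule bears; the largest member has 9 non-hydrogen atoms.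

The reactant is an open chain in which N1 links two carbons, C9 and C2, and each of these carbons bears three nitrogens. C9 bears N1, an amino group and an imino group whose nitrogen carries one hydrogen. C2 bears N1, an amino group and N4, which is double-bonded to C2 and carries one hydrogen. N1 carries a methyl group and no hydrogen, and all its bonds to carbon are drawn single. N4 is the nitrogen that reaches C9, and the whole unit of C9 with its amino and imino groups passes from N1 to N4. C2-N1 rises to a double bond and N4-C2 drops to a single bond. At the saddle point C9, N1, C2 and N4, the reacting atoms, form a ring of four atoms. In the product N4 bears one hydrogen and bridges C9 and C2, while N1 bears the methyl group and stands at the chain's end, double-bonded to C2.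

Barriers from the minimum at the reactant end of the path, in electronic energy, in the gas phase, on geometries optimised at B3LYP-D3(BJ)/def2-SVP. Between B3LYP/def2-SVP and B3LYP-D3(BJ)/def2-SVP this step's barrier moves by +1.0 kcal/mol: from 47.3 kcal/mol to 48.3 kcal/mol. Eight of ten of the 83 steps of its class computed alike show a move between -0.8 kcal/mol and +0.7 kcal/mol, with a median of 0.0 kcal/mol: this step lies over the upper end of that span. In the median the class hardly moves, by 0.0 kcal/mol: what matters is the allowance; for a next step computed alike expect the barrier at B3LYP-D3(BJ)/def2-SVP within 0.8 kcal/mol of its barrier at B3LYP/def2-SVP plus the class's median: in the class itself that held for eight of ten or more of the steps. Taken as it is, this step's barrier at B3LYP/def2-SVP misses the one at B3LYP-D3(BJ)/def2-SVP by 1.0 kcal/mol; with the median added it reads 47.3 kcal/mol and misses by 1.0 kcal/mol: outside the allowance. This step belongs to the 83 steps counted.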